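I start with the drawings. The first reaction: `[H]/[N:2]=[C:4](/O)[CH2:12][CH:6]=O>>O=[CH:6][C@@:4]1(O)[NH:2][CH2:12]1`. The second reaction: `C[C:8](C(=O)C[CH:3](O)O)=[O:11]>>C[C:8]1([OH:11])C(=O)C[C:3]1(O)O`.

Which has the higher barrier, the closure of the open nitrogen chain to an aziridine or the closure of the diketone to a cyclobutanone, and by how much does the gap between them move on the way from electronic energy to free energy?

I take the first reaction now. The left side is a short open chain, and I walk along it from the nitrogen end. N2 carries one hydrogen and has a double bond to C4. C4 also bears a hydroxyl group. A carbon with a double bond to nitrogen and a hydroxyl group is the imidic acid form of an amide. C12 is a methylene carbon. C6 is the carbon of a formyl group at the other end of the chain. I count six heavy atoms: three carbons, one nitrogen, two oxygens. I count five bonds to hydrogen: one on nitrogen, one on the hydroxyl oxygen, two on the methylene carbon, one on the formyl carbon.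

Now the right side. A ring of three atoms has appeared, and it contains C4, N2 and C12. That ring is an aziridine. C4 now has four single bonds: to the ring nitrogen, to the ring methylene, to the hydroxyl oxygen and to the formyl carbon. Those are four different groups, and the drawing gives that carbon a fixed handedness. The formyl group started on C12 and ends on C4.

I write down the changes. C12-C6 breaks. C4-C6 forms. C12-N2 forms. C4-N2 drops to a single bond. That makes two bonds formed, one broken and one lowered in order. The reacting atoms form a ring of four atoms at the saddle point. Every hydrogen stays on the atom that carried it on the left. The right side still shows five bonds to hydrogen. The formyl group keeps its double bond to oxygen.

Now the second reaction. The left side is an open chain of five carbons. At one end stands a methyl group on C8. C8 has a double bond to O11. The next carbon along is a second ketone carbon, and the two carbonyl carbons sit side by side: a diketone. A methylene carbon comes next. The chain ends at C3, which bears two hydroxyl groups and one hydrogen, H3. Two hydroxyl groups and a hydrogen on one carbon mark the hydrate of an aldehyde. I count nine heavy atoms: five carbons and four oxygens. I count eight bonds to hydrogen: three on the methyl group, two on the methylene carbon, one on the hydrate carbon, two on the hydroxyl oxygens.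

On the right side a ring of four atoms has appeared, all of them carbons. It contains C8, the ketone carbon, the methylene carbon and C3. That ring is a cyclobutanone. C8 now carries the methyl group, a hydroxyl group and two ring bonds. C3 carries its two hydroxyl groups and two ring bonds. The former H3 now sits on O11.

Again I write down the changes. C3-C8 forms. C3-H3 breaks. O11-H3 forms. C8-O11 drops to a single bond. That is the same tally as in the first reaction: two formed, one broken, one lowered in order. The reacting atoms form a ring of four atoms at the saddle point here too. The middle ketone stays a ketone, now inside the ring. The right side still shows eight bonds to hydrogen, with one of them moved from carbon to oxygen.

I set the two drawings side by side. Each adds one new carbon-carbon bond and one ring. Each turns a double bond from carbon to a heteroatom into a single bond: to nitrogen in one drawing, to oxygen in the other. The rings differ: three atoms with a nitrogen among them, four atoms that are all carbon. In the first reaction a formyl carbon changes its neighbour. In the second reaction a hydrogen changes its neighbour.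

Going through the atoms at the changing bonds in both of my lists, in the second reaction a hydrogen is among the atoms whose bonds form or break, in the first reaction none is; both start from one molecule and end as one; the two are paired because their electronic barriers lie within 5.0 kcal/mol, their heavy atoms within three, they share no molecule and are not of one class.

Hydroxyl groups stand on both chains. The first drawing carries one through the change, and the second goes from two to three.

The level is ωB97M-V/def2-TZVP on geometries from B3LYP-D3(BJ)/def2-SVP in the gas phase throughout; each barrier is counted from the minimum at the reactant end of the path. Zero-point and thermal terms come from a frequency calculation at B3LYP-D3(BJ)/def2-SVP, at 298.15 K.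

The barrier of the first reaction, kind by kind, in kcal/mol: 94.6 (electronic energy), 92.4 (with zero-point energy), 91.9 (enthalpy), 93.7 (free energy, harmonic, 1 atm), 93.2 (free energy, low modes after Grimme, 1 M).

The second reaction's barrier in kcal/mol: electronic energy 93.4; with zero-point energy 88.9; enthalpy 88.6; free energy (harmonic, 1 atm) 90.2; free energy (low modes after Grimme, 1 M) 89.6.

A move of the standard state from 1 atm to 1 M changes neither free-energy barrier: one species goes in and one saddle point comes out in each reaction. What is left of the last step once the standard state is set aside, -0.5 in the first reaction and -0.6 kcal/mol in the second, is the low modes' treatment after Grimme.

In electronic energy the first reaction's barrier is the higher by 1.2 kcal/mol, in free energy (low modes after Grimme, 1 M) by 3.6 kcal/mol: the gap has grown by 2.4 kcal/mol. Zero-point energy changes the first reaction's barrier less the second's by +2.3, the step to enthalpy by -0.2, the step to free energy by +0.2 and the last step by +0.1 kcal/mol: +2.4 kcal/mol in all, from +1.2 kcal/mol in electronic energy to +3.6 kcal/mol in free energy (low modes after Grimme, 1 M); a plus raises the first reaction's barrier against the second's. No other step moves the gap as far as zero-point energy does; that step leads in 74 of every 100 pairs of this kind (a hydrogen at the changing bonds in one reaction alone; both from one molecule to one) drawn as this one is, computed alike, in which one step leads at all. With zero-point energy the second reaction's barrier changes by -4.5 and the first reaction's by -2.2 kcal/mol: the lower step, by 2.3 kcal/mol, is the second reaction's.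

C3-H3 sits at the open end of the chain in the second reaction, on the carbon that bears the two hydroxyl groups.

Above 2,500 cm-1 the first reaction has five modes in the reactant and five at the saddle point, the second eight and seven; in both the first count equals the number of bonds to hydrogen atoms; C3-H3, the one bond to hydrogen that breaks in the second reaction, stands beside one such mode that is missing at its saddle point; the first reaction has no bond to hydrogen that breaks and keeps every such mode.

I sort each drawing into stretches of its bonds to hydrogen and everything else: the first reaction's zero-point step has -0.1 from the modes above 2,500 cm-1 and -2.1 kcal/mol from all other modes together, the second's -4.6 and +0.1 kcal/mol: the part of the modes above 2,500 cm-1 is the lower in the second reaction, by 4.5 kcal/mol.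

My pair closes a ring of three atoms in one reaction and a ring of four in the other, and the zero-point step is the lower where a hydrogen is among the atoms whose bonds form or break, as in 79 of 100 pairs of this kind; here every pair of the kind is counted, whichever step leads, and only the two zero-point steps are compared.

In the second reaction one stretch of a bond to hydrogen, a mode above 2,500 cm-1, is there in the reactant and not at the saddle point: that of the bond that breaks; its zero-point energy comes off the barrier; all other modes together take back 2.2 kcal/mol of the 4.5 kcal/mol that the modes above 2,500 cm-1 put between the two zero-point steps.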